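How high is the barrier for this hydride step? Let us take the drawing first and come to that figure at the end.

`[CuH:3]<-1<-2(<-[P:1](CC[P]2(C(C)C)C(C)C)(C(C)C)C(C)C)<-[CH2:2]=[CH:4]1CN(S(=O)(=O)c1ccc(N)cc1)c1sc2ccccc2n1>>[Cu:3]<-1(<-[P](C(C)C)(CC[P:1]1(C(C)C)C(C)C)C(C)C)[C@@H:4]([CH3:2])CN(c1sc2c(n1)cccc2)S(=O)(=O)c1ccc(N)cc1`

The step is an insertion of an alkene into a copper-hydrogen bond that leaves copper on the inner carbon. At the start, Cu3 holds the hydrogen H3 and the alkene carbons C2 and C4, side-on; the ligands on Cu3 at the start include bis(diisopropylphosphino)ethane. Both phosphorus atoms stay on the copper in the end drawing, joined by their ethane bridge. In the alkene, C2 is the terminal carbon. C4 carries a methylene group leading to a sulfonamide nitrogen, and that nitrogen bears a benzothiazole ring and an aminophenyl sulfonyl group. This whole side chain appears unchanged at both ends of the step.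

By the drawing, C2-H3 forms while Cu3-H3 and Cu3-C2 break. In the end drawing, C2 has become a methyl group, and C4 is a stereocentre bearing Cu3, a hydrogen, that methyl group and the side chain. The product is a copper alkyl. This is a single step of the cycle, from a complex taken as formed.

The drawing leaves some questions open. Which way round does the alkene add? The direction of addition was set by the drawing and not found by the calculation, and the direction with Cu3 on C2 is not told here. Could the hydride go somewhere else in the molecule? Whether the hydride would take another group of the molecule first was not examined. Which spin state applies? All three points were computed with paired spins, as a singlet.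

The source of both geometries and energies is a neural network potential named OrbMol v2; OrbMol v2 was fitted to ωB97M-V/def2-TZVPD, and a small network taught at this level on similar steps corrected geometries and energies alike. Now take the shape along the path. How far has H3 travelled at the transition state? Cu3-H3 is 1.60 Å both before the step and at the transition state. C2-H3 is 1.70 Å in the transition structure and 1.10 Å after the step. What happens to the carbon that receives it? Cu3-C2 passes from 2.14 Å through 2.08 Å at the saddle to 2.85 Å. What becomes of the alkene bond? C4-C2 runs from 1.36 Å before the step to 1.42 Å at the saddle point and to 1.53 Å after the step. And how does the metal end up? After the step Cu3-C4 is 2.00 Å. Cu3-P1 is 2.27 Å at the saddle and 2.35 Å after the step.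

Now for your question. The zero is the first minimum, with gas-phase electronic energy. The path crosses a saddle point 9.1 kcal/mol above the start. The path started from a single initial conformer. The end lies 15.5 kcal/mol below the start, and the barrier stands at 24.6 kcal/mol for the reverse step. The electronic energies contain no zero-point energy, and a hydrogen moves in this step.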